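We begin at the reactant end of the path, with the two molecules side by side on the board and every bond as drawn. We write the whole change out with labels on the reacting atoms: `CC[C:6]1=[CH:13][CH:4]=[C:1](C)[CH2:8][CH2:12]1.[CH:5]#[CH:7]>>CC[c:6]1[cH:13][cH:4][c:1](C)[cH:8][cH:12]1.[CH2:5]=[CH2:7]`. The step drawn here, read from left to right, is a transfer of two hydrogens from a cyclohexadiene to an alkyne, drawn as one step.

Let us read the left side. The ring of `CC[C:6]1=[CH:13][CH:4]=[C:1](C)[CH2:8][CH2:12]1` has six carbons, running C1, C8, C12, C6, C13, C4 and back to C1. C6 carries the ethyl group and C1 the methyl group. The double bonds lie between C6 and C13 and between C4 and C1. C8 and C12 are neighbouring ring carbons with two hydrogens each, and we name one hydrogen on each of them after its carbon: H8 on C8, H12 on C12. The partner, `[CH:5]#[CH:7]`, is two carbons, C5 and C7, joined by a triple bond, with one hydrogen on each.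

Now the right side. The former H8 is bonded to C5 and the former H12 is bonded to C7, and the two-carbon partner has become `[CH2:5]=[CH2:7]`, with a double bond between C5 and C7. The ring has become `CC[c:6]1[cH:13][cH:4][c:1](C)[cH:8][cH:12]1`, and C8 and C12 hold one hydrogen each. Four bonds are drawn as changing: H8-C5 and H12-C7 form, H8-C8 and C12-H12 break. The drawing leaves the path open: how high it climbs, where its top lies, and how the four bonds move relative to one another. We take these in turn as we walk along it.

Two conventions go on the board for the walk: energies are given in electronic energy at B3LYP-D3(BJ)/def2-SVP in the gas phase and a barrier is counted from the complex of the two partners, unless something else is named. Alongside that, the bond orders are of Wiberg's kind, in the IAO basis.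

We start by watching H8 between C8 and C5, and H12 between C12 and C7. 7% into the stretch of the path in which the bonds change, the electronic energy at B3LYP-D3(BJ)/def2-SVP in the gas phase stands at 14.8 kcal/mol above the complex of the two partners; H8-C5 is 1.91 Å long (bond order 0.05), H12-C7 is 1.90 Å long (0.06), H8-C8 is 1.10 Å long (0.88), C12-H12 is 1.10 Å long (0.88).

Where, on the way of H8 and H12 across to C5 and C7, does the transition state lie? The transition state is reached at 49% of the stretch of the path in which the bonds change. How high is the climb to that saddle point for H8 and H12? It comes out in the calculation as a 27.3 kcal/mol barrier in electronic energy above the complex of the two partners at B3LYP-D3(BJ)/def2-SVP in the gas phase. Right beside it stands a 36.9 kcal/mol barrier in electronic energy above the complex of the two partners at ωB97M-V/def2-TZVP//B3LYP-D3(BJ)/def2-SVP in the gas phase.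

Taking the four bonds by pairs, do H8-C5 and H12-C7, and H8-C8 and C12-H12, change together or one after the other? Along the path H12-C7 and H8-C5 change together, and along the path H8-C8 and C12-H12 change together. How do the four stand against one another at the transition state? At the transition state, H8-C5, H12-C7, H8-C8 and C12-H12 are about equally far along. And how much of the change in bond order have H8-C5, H12-C7, H8-C8 and C12-H12 made there? The four forming and breaking bonds have made 34% of their change in bond order at the transition state, on average: by that measure (under 40% early, over 60% late) it is early; where it lies on the way, in per cent of the stretch, is another measure.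

We look again at H8-C5 and H12-C7, with H8-C8 and C12-H12 beside them. 74% into the stretch of the path in which the bonds change, the electronic energy at B3LYP-D3(BJ)/def2-SVP in the gas phase stands at 5.7 kcal/mol below the complex of the two partners; H8-C5 is 1.13 Å long (bond order 0.81), H12-C7 is 1.13 Å long (0.81), H8-C8 is 1.64 Å long (0.14), C12-H12 is 1.64 Å long (0.13). From the point at 74% of that stretch the energy has 46.9 kcal/mol yet to fall to the minimum at the product end of the path. For the whole path we have a reaction energy of -52.6 kcal/mol in electronic energy between the minima at the two ends of the path at B3LYP-D3(BJ)/def2-SVP in the gas phase.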